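Which bonds break, and which form, once we put this up on the board? `N[c+:1]1[n-:8][cH:9][n:5][o:11]1>>[N+:5]([O-:11])#[CH:9].N[C:1]#[N:8]` That is the first reaction, and we read it slowly. The starting molecule `N[c+:1]1[n-:8][cH:9][n:5][o:11]1` is a five-membered ring made of two carbons, two nitrogens and one oxygen. Going round the ring we meet C1, N8, C9, N5 and O11, and O11 closes back onto C1. C1 bears an amino group outside the ring and is drawn with a positive charge. N8 next to it is drawn with a negative charge, and C9 carries the one ring hydrogen. Two bonds break: N8-C9 breaks, and C1-O11 breaks. Nothing new forms. Cutting those two ring bonds leaves two fragments. One fragment is `[N+:5]([O-:11])#[CH:9]`: C9, N5 and O11 in a chain, with a triple bond drawn between C9 and N5, a positive charge on N5 and a negative charge on O11. The other is `N[C:1]#[N:8]`: the amino group is still on C1, and C1 is now drawn with a triple bond to N8, which gives a cyano group on nitrogen. At the saddle point the reacting atoms form a ring of five atoms, the same five atoms we walked round a moment ago.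

Which bonds change in the next one? `O=[c:12]1o[cH:7][cH:4][nH:2]1>>[H]/[N:2]=[CH:4]/[C@@H:7]1O[C:12]1=O` This is the second reaction. Its starting molecule `O=[c:12]1o[cH:7][cH:4][nH:2]1` is again a five-membered ring, this time of three carbons, one nitrogen and one oxygen. C12 is a carbonyl carbon with its oxygen outside the ring. It is bonded on one side to the ring oxygen and on the other to N2, which carries a hydrogen. The ring oxygen is joined to C7, C7 to C4, and C4 to N2; C7 and C4 bear one hydrogen each. One bond breaks and one forms: C12-N2 breaks, and C12-C7 forms. The new bond ties C12 to a carbon that already holds the ring oxygen, and a three-membered ring of C7, that oxygen and C12 results, with the carbonyl group kept on C12. In the same step C4-C7 drops to a single bond and N2-C4 rises to a double bond. We see the outcome in `[H]/[N:2]=[CH:4]/[C@@H:7]1O[C:12]1=O`. C4 and N2 end outside the three-membered ring in an imine group attached to C7, N2 keeps its hydrogen, and C7 is drawn with a defined configuration. At the saddle point the reacting atoms C12, C7, C4 and N2 form a ring of four atoms.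

Now we step back and hold the two drawings next to each other. Both begin from one five-membered ring that holds oxygen and nitrogen, and both open that ring. In the first reaction the ring is cut at two places and no bond is made; in the second reaction it is cut at one place and one bond is made, and a three-membered ring takes its place. The first reaction starts from a drawing with formal charges in the ring and ends with formal charges on one fragment; the second reaction shows no formal charge on either side. One ring bears an amino group, the other a carbonyl oxygen. Triple bonds appear at the end of the first reaction, a carbon-nitrogen double bond and a stereocentre at the end of the second reaction. On the count of molecules and on the hydrogens, the first reaction turns one molecule into two, the second reaction one into one; in neither is a hydrogen among the atoms whose bonds form or break.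

How high is each barrier, and in which kind of energy? All barriers here stand at ωB97M-V/def2-TZVP on geometries from B3LYP-D3(BJ)/def2-SVP in the gas phase; each barrier is counted from the minimum at the reactant end of the path. The frequencies at B3LYP-D3(BJ)/def2-SVP give the zero-point and thermal terms; the temperature is 298.15 K. The first reaction's barrier in kcal/mol: electronic energy 80.5; with zero-point energy 76.2; enthalpy 77.2; free energy (harmonic, 1 atm) 75.2; free energy (low modes after Grimme, 1 M) 75.2. The second reaction's barrier in kcal/mol: electronic energy 83.9; with zero-point energy 80.7; enthalpy 81.0; free energy (harmonic, 1 atm) 80.3; free energy (low modes after Grimme, 1 M) 80.3.

What does the zero-point energy do to each barrier? In the calculation, zero-point energy shifts the first reaction's barrier by -4.3 kcal/mol and the second reaction's by -3.2 kcal/mol; 1.1 kcal/mol lies between the two steps, and the lower one is the first reaction's. Which step from one kind of energy to the next is the largest in size? The largest single step in size is the same in both reactions, zero-point energy: -4.3 kcal/mol in the first, -3.2 kcal/mol in the second. Where do these zero-point steps lie among other computed reactions of the same kind? Among the 1,593 computed reactions in which one molecule ends as more the zero-point step has a median of -4.2 kcal/mol and its first and last tenth at -6.1 kcal/mol and -2.3 kcal/mol: the first reaction's, -4.3 kcal/mol, lies between these two tenths. For the other one, -3.2 kcal/mol is the second reaction's zero-point step; the 5,426 computed reactions in which one molecule stays one have a median of -2.2 kcal/mol, with the first tenth at -3.9 kcal/mol and the last at -0.9 kcal/mol: it lies between the two tenths. What happens at the change of standard state? A move of the standard state from 1 atm to 1 M changes neither free-energy barrier: one species goes in and one saddle point comes out in each reaction. Which barrier stands higher, and by how much in each kind of energy? Across the two ends of the series, the second reaction's barrier is the higher in both: by 3.4 kcal/mol in electronic energy and by 5.1 kcal/mol in free energy (low modes after Grimme, 1 M), a gap wider by 1.7 kcal/mol. And how often do pairs of this kind order their zero-point steps this way? As in 66 of 100 pairs of this kind, the reaction whose molecule ends as more has the lower zero-point step.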